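A: The forecaster could see the two drawn structures, the list of bonds that change, the level and the medium. It saw no number from the calculation. The step is `O=[C:4]1OC[C-:3]=[O+:9][CH2:5]1>>O=[C:4]1OC[C@:3]12[O:9][CH2:5]2`.

B: Read the drawing for me before any guess.

A: In the reactant C3 carries a formal negative charge and O9 a formal positive one, and both sit in a six-membered ring with C5 and C4. C4 is the carbonyl carbon of the ester group. C4-C5 breaks, C4-C3 forms, and C3-C5 forms. In the product C3 is a spiro atom shared by a four-membered lactone and a three-membered ring with O9 and C5.

B: What did the forecaster make of that?

A: The forecaster reasoned that the reactant is an energy-rich ylide. It expected the three-membered ring to close while the acyl carbon shifts to C3. The forecaster thought that the carbonyl group should make C4 a good bridging partner for C3. It expected C4 to be partly bonded to both neighbours at the transition state.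

B: And the height of the barrier?

A: The forecaster argued that two small rings in the product should cost something at the transition state. It reasoned that the energy of the ylide would keep the barrier moderate.

B: The geometry?

A: The forecaster pictured C4 between its old and its new partner, with the old bond stretched and the new one partly made. It judged breaking and making to be comparably advanced, and it concluded that the transition state should be central.

B: Now the saddle point itself. Where do the three reacting atoms stand?

A: They form a ring of three atoms, and the calculation gives C4-C5 at 1.67 Å and C4-C3 at 1.92 Å and C3-C5 at 1.82 Å at the transition state. For reference it gives a C4-C5 distance of 1.51 Å in the reactant as the data set optimised it, and on the other side a C4-C3 distance of 1.52 Å in the product as the data set optimised it and a C3-C5 distance of 1.45 Å. The vibrational analysis shows a single imaginary frequency of 395i cm-1.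

B: How are bonding and charge counted?

A: A word on that: bond orders are Wiberg bond orders in the IAO basis and charges are IAO charges, at B3LYP-D3(BJ)/def2-SVP on the data set's geometries. The calculation then gives a bond order of 0.67 for C4-C5 at the transition state, a bond order of 0.36 for C4-C3 and a bond order of 0.35 for C3-C5. The bond to oxygen shows a bond order of 1.07 for C3-O9.

B: As shares of each bond's change?

A: On how far each has come: C4-C5 has made 30% of its change in bond order, C4-C3 has made 40% of its change in bond order, and C3-C5 has made 31% of its change in bond order. On average the three forming and breaking bonds stand at 34% of their change in bond order.

B: Then the energies. On what footing?

A: The convention: what follows is enthalpy at ωB97X-D3/def2-TZVP in the gas phase wherever nothing else is named, with each barrier counted from the reactant as the data set optimised it. The saddle point and the energies at ωB97X-D3/def2-TZVP come from the data set of Grambow, Pattanaik and Green, which checked that the motion of the imaginary mode fits the bonds that change and reports no path followed down from the saddle point; ours, on the data set's geometries, are the bond orders, the charges and any energy named at B3LYP-D3(BJ)/def2-SVP. The data set lists this step in the opposite direction: the side told here as the reactant is the one that it lists as the product, and the barrier told here is counted from the data set's own energies of the saddle point and of that side.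

B: How high is the climb?

A: The calculation gives a 47.8 kcal/mol barrier in enthalpy at ωB97X-D3/def2-TZVP in the gas phase (above the reactant as the data set optimised it). Between the two sides it gives a -26.8 kcal/mol reaction energy in enthalpy at ωB97X-D3/def2-TZVP in the gas phase (between the two sides as the data set optimised them). For the way back it gives a reverse barrier of 74.6 kcal/mol in enthalpy at ωB97X-D3/def2-TZVP in the gas phase (above the product as the data set optimised it).

B: Item by item, then. The barrier?

A: On the barrier: the blind forecast of 20.0 kcal/mol for the barrier in enthalpy at ωB97X-D3/def2-TZVP in the gas phase (above the reactant as the data set optimised it) lies 27.8 kcal/mol under the calculated value.

B: The breaking bond?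

A: On C4-C5: the blind forecast of 1.95 Å for C4-C5 at the transition state is 0.28 Å longer than the calculated value.

B: The bond from C4 to its new partner?

A: On C4-C3: the forecast of 2.15 Å for C4-C3 is 0.23 Å longer than the calculated value.

B: And the position of the transition state?

A: On its position: the blind forecast that the transition state would be central does not hold: the saddle point is early.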